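`[CH2:8]=[S+:6][O-:9].C[C:3]#[C:2]C(F)F`

What happens, step by step, when this sulfine meets this alkyne, and how high is the barrier on the way?

Let us take it slowly, and look at the ring of five atoms in which the bonds change: going round it, you meet C8, S6, O9, C3, C2, and then C8 again. Here is the reaction as drawn: `[CH2:8]=[S+:6][O-:9].C[C:3]#[C:2]C(F)F>>C[C:3]1=[C:2](C(F)F)[CH2:8][S:6][O:9]1`. The step drawn here, read from left to right, is a 1,3-dipolar cycloaddition of a sulfine (a thiocarbonyl oxide) to an alkyne.

Now read each side atom by atom. In `[CH2:8]=[S+:6][O-:9]` the chain has three heavy atoms: the methylene end C8, then S6 with a formal plus charge, then O9 with a formal minus charge. C8 and O9 are its two ends, and S6 stands between them. In `C[C:3]#[C:2]C(F)F` a triple bond joins C3, which carries the methyl group, to C2, which carries the difluoromethyl group.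

On the right, in `C[C:3]1=[C:2](C(F)F)[CH2:8][S:6][O:9]1`, the formal charges are gone. C8 is bonded to C2 and O9 is bonded to C3, so a ring closes. Two bonds form, then: C8-C2 and O9-C3. C8-S6 drops to a single bond. C2-C3 is drawn triple on the left and double on the right, and in the ring it stands between the carbons that keep the methyl and difluoromethyl groups.

Two conventions will help you read the path. Here, barriers are counted from the complex of the two partners; unless something else is named they are given in electronic energy, in the gas phase, at B3LYP-D3(BJ)/def2-SVP. Also, bond orders are Wiberg bond orders in the IAO basis.

Take the atom pairs C8 and C2, and O9 and C3. At 2% of the stretch of the path in which the bonds change the electronic energy at B3LYP-D3(BJ)/def2-SVP in the gas phase is 10.2 kcal/mol above the complex of the two partners, with C8-C2 at 2.64 Å (bond order 0.06), O9-C3 at 2.56 Å (0.06).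

Where does the transition state lie? The transition state lies at 35% of the stretch of the path in which the bonds change, and judged by how far the bond changes have come, the transition state is early.

How high is the barrier? The calculation gives a barrier in electronic energy above the complex of the two partners at B3LYP-D3(BJ)/def2-SVP in the gas phase that comes to 17.7 kcal/mol. Right beside it stands a barrier in electronic energy above the complex of the two partners at ωB97M-V/def2-TZVP//B3LYP-D3(BJ)/def2-SVP in the gas phase that comes to 24.2 kcal/mol.

The path runs in one stage.

Stay with C8-C2 and O9-C3, and go on along the path. At 74% of the stretch of the path in which the bonds change the electronic energy at B3LYP-D3(BJ)/def2-SVP in the gas phase is 12.2 kcal/mol below the complex of the two partners, with C8-C2 at 1.64 Å (bond order 0.91), O9-C3 at 1.84 Å (0.74).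

At 74% of that stretch the path is not yet at its end: the energy there lies 47.9 kcal/mol above the minimum at the product end of the path. The step as drawn has a reaction energy in electronic energy between the minima at the two ends of the path at B3LYP-D3(BJ)/def2-SVP in the gas phase that comes to -60.1 kcal/mol. A basis as small as def2-SVP describes oxidised sulfur poorly. This step's reaction energy is better taken from ωB97M-V/def2-TZVP, which on the same geometries gives -50.3 kcal/mol.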